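`C/[CH:9]=[CH:4]\[CH2:5][O:6]/[CH:2]=[CH:1]/c1ccccc1F`

A: The ring to watch holds the six reacting atoms at the saddle point, C1, C2, O6, C5, C4 and C9, in the step `C/[CH:9]=[CH:4]\[CH2:5][O:6]/[CH:2]=[CH:1]/c1ccccc1F>>C[C@H:9]([CH:4]=[CH2:5])[C@@H:1](c1ccccc1F)[CH:2]=[O:6]`. At the saddle point this ring is a chair.

B: Walk round it. What has to change?

A: C1-C9 forms and O6-C5 breaks. C2-O6 rises to a double bond, and so does C5-C4. C1-C2 drops to a single bond, and so does C4-C9. The fluorophenyl group stays on C1, the methyl group stays on C9, and O6 ends up as the oxygen of an aldehyde group.

A: The step drawn here, read from left to right, is a Claisen-type [3,3]-sigmatropic rearrangement of an allyl vinyl or allyl aryl ether, sulfide or amine.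

B: Where were the structures optimised?

A: The saddle point and the minima on both sides were optimised at B3LYP-D3(BJ)/def2-SVP in gas phase. Every other level here is a single point on those geometries.

B: Then two things are open. How high is the barrier at that level, and how far does the number differ at the other levels?

A: One convention comes ahead of any number: unless the sentence names something else, read every energy as electronic energy at B3LYP-D3(BJ)/def2-SVP in the gas phase and every barrier as measured from the reactant at its lowest located minimum. For this rearrangement the calculation gives a barrier of 24.8 kcal/mol at B3LYP-D3(BJ)/def2-SVP in the gas phase, in electronic energy, above the reactant at its lowest located minimum. Between the two ends of the step stands a -12.5 kcal/mol reaction energy at B3LYP-D3(BJ)/def2-SVP in the gas phase, in electronic energy, between the reactant and the product, each at its lowest located minimum.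

B: Stay with that name and change the basis set. What does B3LYP-D3(BJ)/def2-TZVP make of the step?

A: That single point yields a barrier of 23.4 kcal/mol at B3LYP-D3(BJ)/def2-TZVP//B3LYP-D3(BJ)/def2-SVP in the gas phase, in electronic energy, above the reactant at its lowest located minimum. The two ends are separated by a -11.7 kcal/mol reaction energy at B3LYP-D3(BJ)/def2-TZVP//B3LYP-D3(BJ)/def2-SVP in the gas phase, in electronic energy, between the reactant and the product, each at its lowest located minimum. From B3LYP-D3(BJ)/def2-SVP to B3LYP-D3(BJ)/def2-TZVP//B3LYP-D3(BJ)/def2-SVP the barrier, counted from the reactant at its lowest located minimum, falls by 1.4 kcal/mol; both barriers are in electronic energy in the gas phase.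

B: And B3LYP/6-31G(d)?

A: On the same structures we have a barrier of 29.7 kcal/mol at B3LYP/6-31G(d)//B3LYP-D3(BJ)/def2-SVP in the gas phase, in electronic energy, above the reactant at its lowest located minimum. For the step as a whole there is a -7.4 kcal/mol reaction energy at B3LYP/6-31G(d)//B3LYP-D3(BJ)/def2-SVP in the gas phase, in electronic energy, between the reactant and the product, each at its lowest located minimum. From B3LYP-D3(BJ)/def2-SVP to B3LYP/6-31G(d)//B3LYP-D3(BJ)/def2-SVP the barrier, counted from the reactant at its lowest located minimum, rises by 4.9 kcal/mol; both barriers are in electronic energy in the gas phase.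

B: Now another functional altogether. What comes out at M06-2X/6-31G(d)?

A: This single point brings a barrier of 31.9 kcal/mol at M06-2X/6-31G(d)//B3LYP-D3(BJ)/def2-SVP in the gas phase, in electronic energy, above the reactant at its lowest located minimum. Its counterpart for the whole step is a -13.5 kcal/mol reaction energy at M06-2X/6-31G(d)//B3LYP-D3(BJ)/def2-SVP in the gas phase, in electronic energy, between the reactant and the product, each at its lowest located minimum. From B3LYP-D3(BJ)/def2-SVP to M06-2X/6-31G(d)//B3LYP-D3(BJ)/def2-SVP the barrier, counted from the reactant at its lowest located minimum, rises by 7.1 kcal/mol; both barriers are in electronic energy in the gas phase.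

B: One entry remains, M06-2X/def2-TZVP. What does it give for this saddle point?

A: Here the step has a barrier of 31.9 kcal/mol at M06-2X/def2-TZVP//B3LYP-D3(BJ)/def2-SVP in the gas phase, in electronic energy, above the reactant at its lowest located minimum. Reactant and product stand apart by a -12.2 kcal/mol reaction energy at M06-2X/def2-TZVP//B3LYP-D3(BJ)/def2-SVP in the gas phase, in electronic energy, between the reactant and the product, each at its lowest located minimum. From B3LYP-D3(BJ)/def2-SVP to M06-2X/def2-TZVP//B3LYP-D3(BJ)/def2-SVP the barrier, counted from the reactant at its lowest located minimum, rises by 7.1 kcal/mol; both barriers are in electronic energy in the gas phase.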